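A: Start from the left side, `C[O:4][C:8][CH2:2]c1ccc(Cl)cc1`. C8 is the carbene carbon, and it bears no hydrogen at all. It has two neighbours, the oxygen O4 and the carbon C2. O4 carries a methyl group, which makes a methoxy group on C8.

B: Now C2, right next to it.

A: C2 has four neighbours: C8, a benzene ring with a chlorine para to the point of attachment, and two hydrogens. One of those two hydrogens is named H2, and that label is the one to watch.

B: Give me the right side as well.

A: The whole step as drawn is `C[O:4][C:8][CH2:2]c1ccc(Cl)cc1>>C[O:4]/[CH:8]=[CH:2]/c1ccc(Cl)cc1`. O4 still sits on C8, and the ring still sits on C2. C8 now has three neighbours: O4, C2 and the former H2. The other hydrogen has stayed on C2, and a double bond joins C2 and C8.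

A: The step drawn here, read from left to right, is a 1,2-shift of hydrogen in a singlet carbene.

B: Name the drawn changes by label.

A: H2-C2 breaks and H2-C8 forms. C2-C8 rises to a double bond. The methyl group, the chlorine and the ring are drawn alike on both sides.

B: So H2 travels from C2 to the adjacent C8. Set out the conventions, then follow that atom.

A: Energies are given in electronic energy at B3LYP-D3(BJ)/def2-SVP in the gas phase, unless something else is named, and a barrier is counted from the minimum at the reactant end of the path, and the bond orders are of Wiberg's kind, in the IAO basis.

B: Show me H2 between C2 and C8.

A: In the calculation, at 3% of the stretch of the path in which the bonds change the electronic energy at B3LYP-D3(BJ)/def2-SVP in the gas phase is 3.6 kcal/mol above the minimum at the reactant end of the path, with H2-C8 at 1.88 Å (bond order 0.06), H2-C2 at 1.13 Å (0.85).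

B: How high is the barrier?

A: The climb comes out as an 18.3 kcal/mol barrier in electronic energy above the minimum at the reactant end of the path at B3LYP-D3(BJ)/def2-SVP in the gas phase. Beside it stands a 20.2 kcal/mol barrier in electronic energy above the minimum at the reactant end of the path at ωB97M-V/def2-TZVP//B3LYP-D3(BJ)/def2-SVP in the gas phase.

B: Where does the transition state lie?

A: By the calculation, the transition state comes at 58% of the stretch of the path in which the bonds change.

B: And how far have the bond changes come there?

A: Judged by how far the bond changes have come at the transition state, 49% on average (under 40% early, over 60% late), the transition state is central; the per cent of the stretch says where it lies on the way, which is another measure. Along the path the bonds change in one stage.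

B: Now H2-C8 and H2-C2 again, beyond the transition state.

A: There, at 76% of the stretch of the path in which the bonds change the electronic energy at B3LYP-D3(BJ)/def2-SVP in the gas phase is 10.9 kcal/mol above the minimum at the reactant end of the path, with H2-C8 at 1.21 Å (bond order 0.71), H2-C2 at 1.52 Å (0.20). The point at 76% of that stretch is not the path's end: its energy stands 66.2 kcal/mol above the minimum at the product end of the path. The step has a reaction energy in electronic energy between the minima at the two ends of the path at B3LYP-D3(BJ)/def2-SVP in the gas phase that comes to -55.3 kcal/mol.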